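Follow the step `O=[N+]([O-])c1ccc([N:8]=[N+:9]=[N-:7])cc1.N#C[C:5]#[C:2]C#N>>N#C[c:5]1[n:8](-c2ccc([N+](=O)[O-])cc2)[n:9][n:7][c:2]1C#N` along its reaction path, and state where the transition state lies and how high the barrier is.

Start with what the drawing shows. The azide `[N-:7]=[N+:9]=[N:8]c1ccc([N+](=O)[O-])cc1` is a chain of three nitrogens. N8 is bonded to a benzene ring, and that ring carries a nitro group para to N8. N9 stands in the middle of the chain with a formal positive charge, and N7 is the terminal nitrogen with a formal negative charge and no substituent. The alkyne `N#C[C:5]#[C:2]C#N` has C5 and C2 joined by the triple bond, and each of these two carbons carries one cyano group, so the two carbons are alike as drawn.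

Two bonds form: N8-C5 and N7-C2. Each joins one end of the nitrogen chain to one carbon of the alkyne, and no bond breaks as drawn. In `N#C[c:2]1[n:7][n:9][n:8](-c2ccc([N+](=O)[O-])cc2)[c:5]1C#N` the new ring holds five atoms, three of them nitrogen. Every atom of the two reactants stands in this one molecule, and both cyano groups and the benzene ring with its nitro group remain on it. There C5, with its cyano group, is bonded to N8, and C2, with its cyano group, is bonded to N7.

The step drawn here, read from left to right, is a 1,3-dipolar cycloaddition of an azide to an alkyne.

Here the level is B3LYP-D3(BJ)/def2-SVP in the gas phase, energies are told in electronic energy and a barrier is measured from the complex of the two partners, save where something else is named. The bond orders are of Wiberg's kind, in the IAO basis.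

The atoms to watch are N8 and C5, and N7 and C2: 26% into the stretch of the path in which the bonds change, the electronic energy at B3LYP-D3(BJ)/def2-SVP in the gas phase stands at 18.5 kcal/mol above the complex of the two partners; N8-C5 is 2.22 Å long (bond order 0.20), N7-C2 is 2.26 Å long (0.20).

Where does the transition state lie? The transition state is reached at 35% of the stretch of the path in which the bonds change.

How high is the barrier? The climb comes out as a 19.4 kcal/mol barrier above the complex of the two partners, in electronic energy at B3LYP-D3(BJ)/def2-SVP in the gas phase. Beside it stands a 21.3 kcal/mol barrier above the complex of the two partners, in electronic energy at ωB97M-V/def2-TZVP//B3LYP-D3(BJ)/def2-SVP in the gas phase.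

How far have the two forming bonds changed at the transition state? The two forming bonds have made 24% of their change in bond order at the transition state, on average: by that measure (under 40% early, over 60% late) it is early; where it lies on the way, in per cent of the stretch, is another measure.

The path runs in one stage.

Now return to N8-C5 and N7-C2: 98% into the stretch of the path in which the bonds change, the electronic energy at B3LYP-D3(BJ)/def2-SVP in the gas phase stands at 38.7 kcal/mol below the complex of the two partners; N8-C5 is 1.47 Å long (bond order 1.12), N7-C2 is 1.41 Å long (1.23). At 98% of that stretch the path is not yet at its end: the energy there lies 18.6 kcal/mol above the minimum at the product end of the path. The calculation gives a reaction energy that comes to -57.3 kcal/mol between the minima at the two ends of the path, in electronic energy at B3LYP-D3(BJ)/def2-SVP in the gas phase.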